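I start with what is drawn. The two reactants are `[CH-:1]=[NH2+:7]` and `CC[C:6](C)([OH:8])[NH2:4]`. The small one is a two-heavy-atom species. C1 carries a formal negative charge and one hydrogen. Its neighbour N7 carries the formal positive charge and two hydrogens. The other reactant has one crowded centre of interest, C6. On C6 sit a methyl group, an ethyl group, the hydroxyl oxygen O8 and the amino nitrogen N4. H4 is one of the hydrogens on N4.

Now the products, `[CH2:1]([OH:8])[NH2:7]` and `[H]/[N:4]=[C:6](/C)CC`. C1 ends up with the former H4, with O8 and still with N7. C6 keeps its methyl and ethyl groups and keeps N4, now drawn with a double bond to it. I list the changes. C1-H4 forms. C1-O8 forms. H4-N4 breaks. O8-C6 breaks. C6-N4 rises to a double bond. C1-N7 drops to a single bond. The hydroxyl group moves whole, its own hydrogen stays on O8.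

I trace the ring at the transition state: C1, H4, N4, C6, O8, and back to C1. That is five of the named atoms. N7 hangs outside it, and so does the changing bond C1-N7.

My questions. Where on the path does the transition state lie? How high is it? Does the hydrogen leave N4 and reach C1 in one motion, or in two? And where do the two bonds to O8 stand at the points I look at?

I need my conventions fixed. For anything about how strong a bond is, the bond orders are of Wiberg's kind, in the IAO basis. For energies, unless something else is named, an energy here is an electronic energy at B3LYP-D3(BJ)/def2-SVP in the gas phase, and a barrier is counted from the complex of the two partners.

I begin with the location of the top. In the calculation, the transition state comes at 40% of the stretch of the path in which the bonds change. Its height comes next. The computed path has a 21.1 kcal/mol barrier in electronic energy above the complex of the two partners at B3LYP-D3(BJ)/def2-SVP in the gas phase. A single-point energy on the same geometry yields a 26.9 kcal/mol barrier in electronic energy above the complex of the two partners at ωB97M-V/def2-TZVP//B3LYP-D3(BJ)/def2-SVP in the gas phase.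

Now the hydrogen. It sits between N4 and C1, and I ask how its two bonds are timed. The answer for this pair is that along the path H4-N4 and C1-H4 change together.

I walk past the top and stop at a point on the far side. There I look at all four bonds of the ring that form or break, the two to H4 and the two to O8. What I find is that 51% into the stretch of the path in which the bonds change, the electronic energy at B3LYP-D3(BJ)/def2-SVP in the gas phase stands at 13.2 kcal/mol above the complex of the two partners; C1-H4 is 1.14 Å long (bond order 0.76), C1-O8 is 1.89 Å long (0.53), H4-N4 is 1.62 Å long (0.17), O8-C6 is 1.79 Å long (0.40).

What is left to watch is O8. It still has contact with both carbons, and I want its distances to C1 and to C6 at the product end, along with the energy there. I also check where H4 stands relative to N4. At the end of the walk, 98% into that stretch the energy stands at -26.8 kcal/mol; C1-H4 is 1.10 Å long (bond order 0.88), C1-O8 is 1.46 Å long (0.90), H4-N4 is 1.97 Å long (0.05), O8-C6 is 2.29 Å long (0.06).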